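Which bonds have to be made and broken in `CC(=O)O[C:3](=[CH2:9])[CH-:1][N+:2]#[C:4]C>>CC(=O)O[C:3]1=[CH:1][N:2]=[C:4](C)[CH2:9]1`?

As drawn, from left to right, this step is a 1,5-electrocyclisation of a C-vinyl nitrile ylide.

Start with the one new bond: C4-C9 forms, and no bond breaks outright as drawn. The other changes are changes of order among atoms that stay bonded to each other. Read the reactant as a chain of five atoms: C9, C3, C1, N2, C4. C9 is a methylene end with two hydrogens, joined to C3 by a double bond. C3 has no hydrogen; it carries the acetoxy group through an oxygen atom and has a single bond to C1. C1 bears one hydrogen and the negative formal charge. N2 bears the positive formal charge, with a single bond to C1 and a triple bond to C4. C4, at the other end of the chain, carries a methyl group and has no hydrogen. The two ends of the chain, C9 and C4, are the atoms that have to be joined.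

Now the orders. C3-C9 drops to a single bond. C1-C3 rises to a double bond. C4-N2, a triple bond in the reactant, is a double bond in the product. C1-N2 is drawn as a single bond on both sides. No bond inside the acetoxy group or the methyl group changes.

What is new in `CC(=O)O[C:3]1=[CH:1][N:2]=[C:4](C)[CH2:9]1` is a neutral five-membered ring with one nitrogen atom, closed by C4-C9. C4 now bears the methyl group, the ring bond to C9 and the double bond to N2, and neither C1 nor N2 carries a formal charge.

On geometries from B3LYP-D3(BJ)/def2-SVP throughout: electronic energies in the gas phase, with barriers from the reactant at its lowest located minimum. From M06-2X/def2-TZVP to ωB97M-V/def2-TZVP this step's barrier goes from 14.3 kcal/mol to 11.7 kcal/mol: by -2.6 kcal/mol. That move has a median of -2.8 kcal/mol in its class (65 steps computed alike) and runs from -3.2 kcal/mol to -2.6 kcal/mol in eight of ten: this step lies at the upper edge of that span. Add the class's median to a barrier at M06-2X/def2-TZVP: in eight of ten or more of these steps the sum lay within 0.4 kcal/mol of the barrier at ωB97M-V/def2-TZVP; on a next step of the class allow for as much. This step's own sum, 11.5 kcal/mol, misses its barrier at ωB97M-V/def2-TZVP by 0.2 kcal/mol: within the allowance; with nothing added the two barriers lie 2.6 kcal/mol apart; this step is one of the 65 steps counted.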